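The forecaster thought about one matter at the outset: which end of each molecule would bond to which. The step in question is `CC(=O)[CH:9]=[N+:5]=[N-:6].C[C:2]#[C:7]C=O>>CC(=O)[C@@H:9]1[N:5]=[N:6][C:7](C=O)=[C:2]1C`. The step drawn here, read from left to right, is a 1,3-dipolar cycloaddition of a diazo compound to an alkyne. Partner A is `CC(=O)[CH:9]=[N+:5]=[N-:6]`, which bears N5, N6 and C9, and partner B is `C[C:2]#[C:7]C=O`, which bears C2 and C7.

What can a careful reader take from the drawing alone? C9 bears the acetyl group and a hydrogen and is tied to N5, and N6 stands at the open end of the diazo unit. C2 carries a methyl group, C7 carries the formyl group, and those two carbons share a triple bond. Two bonds form, C9-C2 and N6-C7, and a five-membered ring closes through them. C9-N5 drops to a single bond and C2-C7 to a double bond in the same step. The drawing says nothing about how high the pass is or how the atoms stand at its top.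

For that the forecaster had to reason. The forecaster reasoned that C9 would be the nucleophilic end of the dipole. The forecaster argued that the formyl group on C7 should make the remote carbon C2 the electrophilic site. The forecaster concluded that C9-C2 should have come a good way while N6-C7 should still be long. The forecaster assumed that the acetyl group would reduce the reactivity of the dipole, and that the barrier should show it. The forecaster judged that the transition state should resemble the separated partners more than the product, because both bonds should still be long. The forecaster guessed one value for the barrier and one length for each forming bond.

Each of those claims needs a number of its own. What has to be known first is where the atoms stand at the saddle point. The optimised structure has C9-C2 at 2.09 Å at the transition state. The forecast of 2.20 Å for C9-C2 turned out 0.11 Å too long, which counts as a hit. And what of the second new bond? The same saddle point holds N6-C7 at 2.37 Å. The forecast of 2.60 Å for N6-C7 turned out 0.23 Å too long.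

A distance means little without its end point, so how much is still to close? The finished ring has C9-C2 at 1.50 Å at the product end of the path and N6-C7 at 1.43 Å.

Distances also leave open how much bonding exists at the top of the pass, and that calls for another measure. To begin with, by bond order is meant the Wiberg bond order in the IAO basis, by charge the IAO charge, at B3LYP-D3(BJ)/def2-SVP. The new bonds stand at a bond order of 0.39 for C9-C2 at the transition state and a bond order of 0.24 for N6-C7. The bonds already present in the partners stand at a bond order of 1.22 for C9-N5, a bond order of 2.36 for C2-C7 and a bond order of 2.33 for N5-N6. How far has each new bond come on its way? C9-C2 has made 38% of its change in bond order, and N6-C7 has made 22% of its change in bond order. The two forming bonds have made 30% of their change in bond order on average.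

Does a hidden intermediate interrupt the route? The path has a single stage. Where on that route does the saddle point lie? The blind forecast that the transition state would be early holds: this is an early transition state. As for the sequence of the two closures, along the path N6-C7 lags behind C9-C2.

Does charge pass between the molecules on the way up, and in which direction? Partner A has given up 0.14 e of charge at the transition state, and partner B has taken up 0.14 e of charge at the transition state. The frontier orbitals are the next thing to check. The calculation places the HOMO of partner A at -6.9 eV at B3LYP-D3(BJ)/def2-SVP and the LUMO of partner A at -2.2 eV at B3LYP-D3(BJ)/def2-SVP. For the other molecule it places the HOMO of partner B at -7.4 eV at B3LYP-D3(BJ)/def2-SVP and the LUMO of partner B at -1.8 eV at B3LYP-D3(BJ)/def2-SVP. Which pairing of the two is the closer one? The gap from the HOMO of partner A to the LUMO of partner B at B3LYP-D3(BJ)/def2-SVP, 5.1 eV, and the gap from the HOMO of partner B to the LUMO of partner A at B3LYP-D3(BJ)/def2-SVP, 5.2 eV, are about the same.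

Energies come next, and a sceptic asks first what they are counted on: what follows is electronic energy at B3LYP-D3(BJ)/def2-TZVP on geometries from B3LYP-D3(BJ)/def2-SVP in the gas phase, with each barrier counted from the complex of the two partners, wherever nothing else is named. What does it cost to bend each molecule into its saddle-point shape? The electronic distortion energy of partner A at B3LYP-D3(BJ)/def2-SVP in the gas phase, 20.5 kcal/mol, is larger than that of partner B, 12.2 kcal/mol. Set against that cost is an electronic interaction energy of -20.5 kcal/mol between the two distorted partners at the transition state at B3LYP-D3(BJ)/def2-SVP in the gas phase.

Is the whole step worth the climb? Between its two ends the calculation arrives at a reaction energy that comes to -31.4 kcal/mol in electronic energy between the minima at the two ends of the path at B3LYP-D3(BJ)/def2-TZVP//B3LYP-D3(BJ)/def2-SVP in the gas phase.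

Can a surrounding medium move the pass? The barrier, counted from the separated molecules, rises by 1.6 kcal/mol on the way from the gas phase into the SMD (solvation model based on density) continuum model of acetonitrile, at B3LYP-D3(BJ)/def2-SVP, in electronic energy. The barrier, counted from the separated molecules, rises by 1.4 kcal/mol on the way from the gas phase into the SMD (solvation model based on density) continuum model of toluene, at B3LYP-D3(BJ)/def2-SVP, in electronic energy.

One question remains, and it is the one the reasoning began to aim at: how high is the pass, and how much does that answer hang on the choice of method? With the saddle point and the minima on both sides kept as optimised at B3LYP-D3(BJ)/def2-SVP, the barrier in electronic energy above the complex of the two partners in the gas phase comes to 22.8 kcal/mol at B3LYP-D3(BJ)/def2-SVP, 23.6 kcal/mol at B3LYP/6-31G(d), 21.0 kcal/mol at B3LYP-D3(BJ)/6-31G(d), 25.2 kcal/mol at M06-2X/def2-TZVP and 22.9 kcal/mol at B3LYP-D3(BJ)/def2-TZVP. The blind forecast of 19.0 kcal/mol for the barrier in electronic energy above the complex of the two partners at B3LYP-D3(BJ)/def2-TZVP//B3LYP-D3(BJ)/def2-SVP in the gas phase turned out 3.9 kcal/mol too low. With the geometries unchanged, a better level, ωB97M-V/def2-TZVP, gives this step a reaction energy of -40.4 kcal/mol.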